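What can be read off `[H]/[N:8]=[N:3]\C=[C:9](\N)[CH3:6]` before any energy is asked for? C9 carries an amino group and the methyl carbon C6, and it is double-bonded to a carbon that is attached to N3. N3 is double-bonded to N8, and N8 bears a hydrogen. In the product `[NH2+]=[C:9]=C[N:3]([NH-:8])[CH3:6]` the methyl group sits on N3. The amino nitrogen is now drawn as a cationic end doubly bonded to C9, and N8 is drawn with a negative charge. So the step is a methyl shift: C6-N3 forms and C6-C9 breaks in the same step, while N3-N8 drops to a single bond.

A carbon-carbon bond is given up and formal charges appear in a molecule that had none. How high is the saddle point of such a shift, and where does the product lie? A convention has to be fixed before any answer means anything: the level is B3LYP-D3(BJ)/def2-SVP in the gas phase and the energies are given in electronic energy, unless something else is named; a barrier is counted from the minimum at the reactant end of the path. The saddle point and the minima on both sides were optimised at that level, and there the search ends in an 89.8 kcal/mol barrier in electronic energy above the minimum at the reactant end of the path at B3LYP-D3(BJ)/def2-SVP in the gas phase. For the product end the same calculation finds a reaction energy of 42.0 kcal/mol in electronic energy between the minima at the two ends of the path at B3LYP-D3(BJ)/def2-SVP in the gas phase.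

What do barrier and reaction energy come to when the optimised structures are kept and the energy alone is evaluated anew? As for the barrier, set against B3LYP-D3(BJ)/def2-SVP, M06-2X/def2-TZVP//B3LYP-D3(BJ)/def2-SVP raises the barrier, counted from the minimum at the reactant end of the path, by 6.2 kcal/mol, both in electronic energy in the gas phase. That leaves a 96.0 kcal/mol barrier in electronic energy above the minimum at the reactant end of the path at M06-2X/def2-TZVP//B3LYP-D3(BJ)/def2-SVP in the gas phase. The product end comes with a reaction energy of 43.9 kcal/mol in electronic energy between the minima at the two ends of the path at M06-2X/def2-TZVP//B3LYP-D3(BJ)/def2-SVP in the gas phase.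

And the remaining level? Here set against B3LYP-D3(BJ)/def2-SVP, ωB97M-V/def2-TZVP//B3LYP-D3(BJ)/def2-SVP raises the barrier, counted from the minimum at the reactant end of the path, by 5.7 kcal/mol, both in electronic energy in the gas phase. The methyl shift then has a 95.6 kcal/mol barrier in electronic energy above the minimum at the reactant end of the path at ωB97M-V/def2-TZVP//B3LYP-D3(BJ)/def2-SVP in the gas phase. What does the product end come to there? The answer is a reaction energy of 44.5 kcal/mol in electronic energy between the minima at the two ends of the path at ωB97M-V/def2-TZVP//B3LYP-D3(BJ)/def2-SVP in the gas phase.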